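`CS(=O)(=O)[C-:3]([N+:6](C)=[CH2:8])[C:4](C(F)(F)F)=[O:2]`

What changes in this step, bond by bond, and what figure belongs to it?

Start with the groups at the reacting atoms. A methylsulfonyl group sits on C3, a trifluoromethyl group on C4, and a methyl group on N6. C8 is a methylene end with two hydrogens, and O2 is a carbonyl oxygen with nothing further attached. The whole step reads `CS(=O)(=O)[C-:3]([N+:6](C)=[CH2:8])[C:4](C(F)(F)F)=[O:2]>>CS(=O)(=O)[C:3]1=[C:4](C(F)(F)F)[O:2][CH2:8][N:6]1C`. The step drawn here, read from left to right, is a ring closure of an acyl azomethine ylide to a 4-oxazoline.

Take the left side slowly. It is one open-chain molecule with two formal charges: C3 bears the negative one and N6 the positive one. The right side is also one molecule, a five-membered ring with one nitrogen and one oxygen in it, and it carries no formal charges.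

Now for what is new on the right. The new bond is C8-O2, which links the methylene end to the carbonyl oxygen and closes the ring. No connection between atoms is lost outright. N6-C8 drops to a single bond, from the double bond drawn on the left. C4-O2 drops to a single bond as well, from the carbonyl on the left. C3-C4 rises to a double bond, from the single bond drawn on the left.

A reaction energy here is the product side's energy less the reactant side's, taken between the reactant and the product, each at its lowest located minimum; the level is B3LYP-D3(BJ)/def2-SVP in the gas phase, for geometries and harmonic frequencies too; the class is one in which one molecule becomes another. This step has an electronic reaction energy of -6.5 kcal/mol; with zero-point energy it stands at -5.5 kcal/mol: a correction of +1.0 kcal/mol. Zero-point energy is what vibrations hold even at absolute zero, and the correction is its change from the reactant side to the product side; as many molecules leave as entered, and what changes is how stiff the vibrations are. Over all 17,607 computed steps in which one molecule becomes another, whatever their class, none larger than 26 non-hydrogen atoms, the corrections centre on a median of 0.0 kcal/mol, with four in five between -0.9 kcal/mol and +1.9 kcal/mol; a step of an unknown class can go by the rule by the count of molecules: its electronic reaction energy alone, with a margin of 1.9 kcal/mol. In this class by itself 55 steps are counted: a median correction of +1.1 kcal/mol, with four in five from +0.9 kcal/mol to +1.3 kcal/mol; this step's own correction lies inside that range. For a further step of the class: add 1.1 kcal/mol to its electronic reaction energy to obtain the one with zero-point energy; margin 0.2 kcal/mol (how far that range reaches from its median: at least four in five of the counted steps stay within that margin); what the margin covers is the correction's spread, not the error of a reaction energy. This step by the count of molecules: -6.5 kcal/mol unchanged, against -5.5 kcal/mol from the calculation, a gap of 1.0 kcal/mol, inside the count's margin of 1.9 kcal/mol. Worked with the class's median, -6.5 kcal/mol plus 1.1 kcal/mol comes to -5.4 kcal/mol, which lies 0.1 kcal/mol from the computed -5.5 kcal/mol, inside the class's margin of 0.2 kcal/mol; here the class's rule comes nearer.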